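I start with what hangs on each reacting atom, and the drawing tells me that much: `C/[N+:5]([O-:1])=[CH:3]/c1ccc(Cl)cc1.FC(F)(F)[C:8]#[C:9]C(F)(F)F>>C[N:5]1[O:1][C:9](C(F)(F)F)=[C:8](C(F)(F)F)[C@H:3]1c1ccc(Cl)cc1`. On the left stands the nitrone, `C/[N+:5]([O-:1])=[CH:3]/c1ccc(Cl)cc1`. Its C3 carries one hydrogen and a phenyl ring with a chlorine at the para position. Next door, N5 carries a methyl group and the formal positive charge, and O1, bonded to N5 alone, carries the formal negative charge. C3 and N5 are joined by a double bond. The partner is the alkyne `FC(F)(F)[C:8]#[C:9]C(F)(F)F`: C8 and C9 are joined by a triple bond, and each of them carries one trifluoromethyl group and nothing else.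

As drawn, from left to right, this step is a 1,3-dipolar cycloaddition of a nitrone to an alkyne.

On the right of the arrow, C3 is bonded to C8 and O1 to C9. Two bonds form, then: C3-C8 and O1-C9. C3-N5 drops to a single bond. C8 and C9 stay joined, with a double bond on the right where the left has a triple bond. Both formal charges are gone from the drawing. The new ring has five atoms, with nitrogen and oxygen side by side, and both trifluoromethyl groups sit on its carbon-carbon double bond. C3 ends up with four different neighbours. The methyl group and the chlorinated ring stay as they are in the drawing.

The two new bonds are the ones to watch along the path, with the energy beside them. Unless the sentence names something else, read every energy as electronic energy at B3LYP-D3(BJ)/def2-SVP in the gas phase and every barrier as measured from the complex of the two partners. By bond order is meant the Wiberg bond order in the IAO basis, by charge the IAO charge.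

Look at the pairs C3-C8 and O1-C9 along the path: the point at 24% of the stretch of the path in which the bonds change has an electronic energy at B3LYP-D3(BJ)/def2-SVP in the gas phase of 8.1 kcal/mol above the complex of the two partners, with 2.60 Å for C3-C8 (bond order 0.10), 2.22 Å for O1-C9 (0.17).

Where does the transition state lie? The transition state is reached at 49% of the stretch of the path in which the bonds change.

How much of their change in bond order have C3-C8 and O1-C9 made there? The two forming bonds have made 31% of their change in bond order at the transition state, on average: by that measure (under 40% early, over 60% late) it is early; where it lies on the way, in per cent of the stretch, is another measure.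

How high is the barrier? The climb comes out as a barrier of 11.1 kcal/mol above the complex of the two partners, in electronic energy at B3LYP-D3(BJ)/def2-SVP in the gas phase. Beside it stands a barrier of 11.9 kcal/mol above the complex of the two partners, in electronic energy at ωB97M-V/def2-TZVP//B3LYP-D3(BJ)/def2-SVP in the gas phase.

The path has a single stage.

Back to C3-C8 and O1-C9: the point at 98% of the stretch of the path in which the bonds change has an electronic energy at B3LYP-D3(BJ)/def2-SVP in the gas phase of 23.9 kcal/mol below the complex of the two partners, with 1.62 Å for C3-C8 (bond order 0.91), 1.40 Å for O1-C9 (1.03). At 98% of that stretch the path is not yet at its end: the energy there lies 16.7 kcal/mol above the minimum at the product end of the path. The calculation finds a reaction energy that comes to -40.6 kcal/mol between the minima at the two ends of the path, in electronic energy at B3LYP-D3(BJ)/def2-SVP in the gas phase.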